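At the reactant end of the path nothing has changed yet, and all I have in front of me is two molecules lying next to each other: `CO[B:5](OC)[CH2:6]/[CH:4]=[CH:1]/Cl.C[CH:7]=[O:9]>>CO[B:5](OC)[O:9][C@H:7](C)[C@@H:1](Cl)[CH:4]=[CH2:6]`. The step drawn here, read from left to right, is an allylboration of an aldehyde.

I start with the boron reagent, `CO[B:5]([CH2:6]/[CH:4]=[CH:1]/Cl)OC`. Boron B5 carries two methoxy groups and one chain of three carbons. The chain starts at the methylene carbon C6, which is bonded to boron, runs on to C4 and ends at C1. Its double bond lies between C4 and C1. C1 bears one hydrogen and a chlorine atom, so the chlorine stands directly on an alkene carbon, and it is drawn trans to C6 across that double bond. C4 bears one hydrogen. The other partner is acetaldehyde, `C[CH:7]=[O:9]`, a plain molecule. Its carbon C7 bears a methyl group and a hydrogen and is double-bonded to the oxygen O9.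

Now to what has to change on the way to `[CH2:6]=[CH:4][C@H:1](Cl)[C@@H:7](C)[O:9][B:5](OC)OC`. Two bonds form and one breaks. C1-C7 forms, a new carbon-carbon bond between the chlorine-bearing carbon and the aldehyde carbon. B5-O9 forms and puts the aldehyde oxygen on boron. C6-B5 breaks, at the opposite end of the chain from the new carbon-carbon bond. Three more bonds change their order in the same step: C4-C6 rises to a double bond, C1-C4 drops to a single bond, and O9-C7 drops to a single bond.

The product shows the bookkeeping plainly. Boron now has three oxygens on it, the two methoxy groups and O9, and no carbon. C7 bears the methyl group, a hydrogen, O9 and C1. C1 bears the chlorine, a hydrogen, C7 and a vinyl group made of C4 and C6, with C6 as its methylene end. The chlorine now stands on a saturated carbon next to the double bond. C7 and C1 are both stereocentres, each drawn with a definite configuration.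

At the saddle point, C1, C4, C6, B5, O9 and C7 form a ring of six atoms, a chair. How far have the three forming and breaking bonds come by then?

At B3LYP-D3(BJ)/def2-SVP in the gas phase: electronic energies, counted from the complex of the two partners; a bond's progress is the share made of its change in Wiberg bond order between the path's two ends. This step's barrier is 10.2 kcal/mol and its reaction energy -34.7 kcal/mol. At the saddle point C1-C7 measures 2.23 Å (bond order 0.32), B5-O9 measures 1.55 Å (bond order 0.69) and C6-B5 measures 1.76 Å (bond order 0.64). 42%: so far, on the mean, the three forming and breaking bonds have come at the saddle point; over 67 steps of the class, computed alike, the median is 38%, and the middle eight tenths run from 29% to 45%: this step lies inside that span. These steps split at their median reaction energy, -36.4 kcal/mol: the more downhill half has its saddle points at a median of 34%, the other half at 43%: in this class the bonds have come less far at the saddle points of the more downhill steps; this step is of the less downhill half. Beside two other classes computed alike, from the most downhill on, each with its median reaction energy and the median of how far the bonds have come at its saddle points: this step's own class, 67 steps: -36.4 kcal/mol, 38%; 36 steps of the kind a transfer of two hydrogens from an amine borane to an imine: -19.1 kcal/mol, 38%; 210 steps of the kind a Diels-Alder reaction of an azine with an alkene: -7.0 kcal/mol, 42%. At the more reliable ωB97M-V/def2-TZVP the median reaction energy for the Diels-Alder reaction of an azine with an alkene would be about -13 kcal/mol in place of -7.0 kcal/mol.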